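The forecaster's first thought went to what the drawing shows: `CC(C)[C:5](=[CH2:6])[CH2:7][O:1][C:2]#[N:4]>>CC(C)[C:5]([CH2:6][N:4]=[C:2]=[O:1])=[CH2:7]`.

The step drawn here, read from left to right, is a [3,3]-sigmatropic rearrangement of an allylic cyanate or thiocyanate to an isocyanate or isothiocyanate.

Read off the structures, the cyanate carbon C2 is triple-bonded to N4 and singly bonded to O1. O1 stands on the methylene carbon C7, whose neighbour C5 carries the isopropyl group and a double bond to the methylene carbon C6. In the product, N4 stands on C6, and C2 is doubly bonded to both N4 and O1. N4-C6 forms and O1-C7 breaks. C5-C6 drops to a single bond, C7-C5 rises to a double bond, and C2-O1 rises to a double bond. At the transition state the reacting atoms C6, C5, C7, O1, C2 and N4 form a ring of six atoms.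

The forecaster reasoned that the isocyanate should be far more stable than the cyanate ester. It reasoned that the carbon-oxygen bond to be broken should be weaker than the bond to be made. The forecaster expected a strongly exothermic step for these reasons. The forecaster judged allyl cyanates to be fragile and expected a barrier below that of an all-carbon shift. The forecaster assumed that the isopropyl group on C5 should hardly change the barrier or the geometry. From the exothermicity it inferred an early transition state. There the forming bond N4-C6 should still be long. The breaking bond O1-C7 should be only moderately stretched.

A sceptic wants each of these items checked in turn. Does one saddle point link the two ends, or is there a stop on the way? The path has a single stage, and its saddle point has a single imaginary frequency of 301i cm-1.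

How far has the bond that must break been stretched? The calculation has O1-C7 measuring 1.47 Å at the reactant end of the path and O1-C7 measuring 2.03 Å at the transition state. The forecast of 1.95 Å for O1-C7 turned out 0.08 Å too short, which counts as a hit.

And how long is the bond that must form at that point? Its target is N4-C6 measuring 1.45 Å at the product end of the path, and the optimised structure has N4-C6 measuring 2.43 Å at the transition state. The forecast of 2.20 Å for N4-C6 turned out 0.23 Å too short.

Distances need a measure of bonding beside them. By bond order is meant the Wiberg bond order in the IAO basis, by charge the IAO charge, at B3LYP-D3(BJ)/def2-SVP. The saddle point has an N4-C6 bond order of 0.19 at the transition state and an O1-C7 bond order of 0.35. At C2 the ring has a C2-O1 bond order of 1.51 and an N4-C2 bond order of 2.39. At C5 it has a C7-C5 bond order of 1.37 and a C5-C6 bond order of 1.55.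

Counted against the two ends of the path, how far have the two reacting bonds come? N4-C6 has covered 19% of the way to its product bond order, and O1-C7 has covered 59% of the way to its product bond order. The two forming and breaking bonds have made 39% of their change in bond order on average. The blind forecast that the transition state would be early holds: the saddle point is early.

Which of the two bonds moves on sooner? At the transition state, O1-C7 is further along than N4-C6, and along the path O1-C7 changes before N4-C6. The two bonds share a synchronicity of 0.48 at the transition state. What does the motion across the saddle point itself contain? N4-C6 makes up 45% of the stretching of the two forming and breaking bonds in the imaginary mode, and O1-C7 makes up 55% of the stretching of the two forming and breaking bonds in the imaginary mode.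

Where does the charge sit along the way? The calculation places a charge of -0.29 e on O1 at the reactant end of the path and a charge of -0.38 e on O1 at the transition state. Then comes a charge of -0.32 e on N4 at the reactant end of the path, beside a charge of -0.40 e on N4 at the transition state.

That leaves the energy: what does the whole step release, and what does the saddle point cost? The setting, unless another is named: electronic energy, PBE0-D3(BJ)/def2-SVP//B3LYP-D3(BJ)/def2-SVP, the gas phase, with a barrier measured from the reactant at its lowest located minimum. Between the two ends stands a reaction energy of -32.3 kcal/mol in electronic energy between the reactant and the product, each at its lowest located minimum at PBE0-D3(BJ)/def2-SVP//B3LYP-D3(BJ)/def2-SVP in the gas phase.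

Does a continuum medium move the barrier? At B3LYP-D3(BJ)/def2-SVP, in electronic energy, the SMD (solvation model based on density) continuum model of acetonitrile in place of the gas phase lowers the barrier, counted from the reactant at its lowest located minimum, by 1.8 kcal/mol. At B3LYP-D3(BJ)/def2-SVP, in electronic energy, the SMD (solvation model based on density) continuum model of toluene in place of the gas phase lowers the barrier, counted from the reactant at its lowest located minimum, by 1.2 kcal/mol.

And the height of the barrier itself? Keeping the structures of the saddle point and of the minima on both sides as B3LYP-D3(BJ)/def2-SVP gave them, the barrier in electronic energy above the reactant at its lowest located minimum in the gas phase is 15.2 kcal/mol at B3LYP-D3(BJ)/def2-SVP, 21.8 kcal/mol at M06-2X/6-311+G(d,p), 18.9 kcal/mol at ωB97X-D/6-311+G(d,p), 21.6 kcal/mol at ωB97X-D/def2-SVP and 18.4 kcal/mol at PBE0-D3(BJ)/def2-SVP. The blind forecast of 24.0 kcal/mol for the barrier in electronic energy above the reactant at its lowest located minimum at PBE0-D3(BJ)/def2-SVP//B3LYP-D3(BJ)/def2-SVP in the gas phase turned out 5.6 kcal/mol too high. With the geometries unchanged, a better level, ωB97M-V/def2-TZVP, gives this step a barrier of 19.4 kcal/mol and a reaction energy of -26.4 kcal/mol.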